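`C=C/[CH:8]=[CH:1]\[CH:3]=[CH:7]/[CH2:4]C(F)(F)F>>C=C[CH2:8]/[CH:1]=[CH:3]\[CH:7]=[CH:4]\C(F)(F)F`

`C=C/[CH:8]=[CH:1]\[CH:3]=[CH:7]/[CH2:4]C(OC)OC>>C=C[CH2:8]/[CH:1]=[CH:3]\[CH:7]=[CH:4]\C(OC)OC`

Read from left to right, both reactions drawn here are of one class: each is a [1,5]-sigmatropic hydrogen shift.

Both reactions run along the same seven-carbon open chain. A vinyl group stands at one end, and its double bond is drawn alike on both sides of each reaction. Attached to it come two further carbon-carbon double bonds, C8 to C1 and C3 to C7, which makes three double bonds in an unbroken row. The chain ends in C4, a saturated carbon with two hydrogens, one of which is H4.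

In both reactions, the H4-C4 bond breaks and the H4-C8 bond forms. C4-C7 rises to a double bond, and C3-C1 rises to a double bond. C7-C3 drops to a single bond, and C1-C8 drops to a single bond.

The one change between the two reactions is the group on C4. In the trifluoromethyl member, this group is a carbon with three fluorines. In the dimethoxymethyl member, it is a carbon with one hydrogen and two methoxy groups. Either way, it sits directly on C4, the atom that loses H4.

Each product has C8 as a methylene between the vinyl group and a new pair of double bonds, C1 to C3 and C7 to C4, with the changed group still on C4.

A gap is called only where it is larger than 1.0 kcal/mol; both levels use one set of geometries, optimised at B3LYP-D3(BJ)/def2-SVP; electronic energy and the gas phase apply to every barrier here; either member's barrier starts from the reactant at its lowest located minimum.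

At B3LYP-D3(BJ)/def2-SVP, the trifluoromethyl member has a barrier of 40.3 kcal/mol and the dimethoxymethyl member one of 39.3 kcal/mol; the gap, 1.0 kcal/mol, is too close to call.

For the trifluoromethyl member the barrier at B3LYP-D3(BJ)/def2-TZVP is 42.0 kcal/mol, for the dimethoxymethyl member it is 40.8 kcal/mol; the gap is 1.2 kcal/mol, and the lower barrier is the dimethoxymethyl member's.

The change from B3LYP-D3(BJ)/def2-SVP to B3LYP-D3(BJ)/def2-TZVP moves the trifluoromethyl member's barrier by +1.7 kcal/mol and the dimethoxymethyl member's by +1.5 kcal/mol; the dimethoxymethyl member's barrier less the trifluoromethyl member's makes a gap of -1.0 kcal/mol before the change and of -1.2 kcal/mol after, a move of 0.2 kcal/mol.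

Among 146 counted pairs that 105 reactions of the class form, the median size of a barrier's move is 1.5 kcal/mol, that of a gap's move 0.2 kcal/mol; 0.4 kcal/mol or less is the move of eight gaps in ten; 58 of the pairs have a gap that is called at B3LYP-D3(BJ)/def2-SVP: at B3LYP-D3(BJ)/def2-TZVP the order is kept in 51 of these, turned round in none and too close to call in 7; this pair is among those counted.

With a further pair of the class in view, what the gap is at B3LYP-D3(BJ)/def2-SVP serves as the estimate at B3LYP-D3(BJ)/def2-TZVP, and eight of ten stay within 0.4 kcal/mol of that; against a gap's 0.2 kcal/mol, a barrier's own median move is 1.5 kcal/mol: twice as much or more; these numbers are on the change of level alone, not on how true either level is.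

The gap of this pair moves by 0.2 kcal/mol, which lies within the 0.4 kcal/mol that covers eight cases of ten; the order of the two is too close to call at B3LYP-D3(BJ)/def2-SVP and called at B3LYP-D3(BJ)/def2-TZVP, with the dimethoxymethyl member the lower.

How often such an estimate holds was counted on some computed cases of the class; for further cases it may hold less often.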